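Let us take this one slowly, and you start where you always start: with the drawing. The reactant is `C/[CH:3]=[C:2](O)\[C:9](N)=[C:1](\C)O`, an open chain with two carbon-carbon double bonds joined through the C2-C9 single bond. What sits on the four reacting carbons? C3 is an end carbon that carries a methyl group and one hydrogen. C2, its neighbour, carries a hydroxyl group. C9 carries an amino group. C1, the other end, carries both a methyl group and a hydroxyl group. Every one of the four carbons therefore has a substituent of its own, and three of them hold a heteroatom.

Now look at the product, `C[CH:3]1[C:2](O)=[C:9](N)[C:1]1(C)O`. The two chain ends are joined, so a ring of four carbons has closed. Only one bond is new: C1-C3 forms. The other three changes are shifts within the chain. C2-C3 drops to a single bond. C2-C9 rises to a double bond. C9-C1 drops to a single bond. The reacting atoms at the transition state make up that same ring of four atoms.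

What is open, then? How high is the climb to the saddle point? Where on the way does the saddle point lie? How long is the distance between C1 and C3 at the stations along the way? And does the path run through in one go or does it pause?

Two conventions, and then you can travel. For anything said on bonding, bond orders are Wiberg bond orders in the IAO basis. For the energies, what follows is electronic energy at B3LYP-D3(BJ)/def2-SVP in the gas phase wherever nothing else is named, with each barrier counted from the minimum at the reactant end of the path.

Take the last question at once: the path runs in one stage.

Now walk into the middle of the journey and keep your eye on the gap between the two chain ends. The calculation gives you a station there: 51% into the stretch of the path in which the bonds change, the electronic energy at B3LYP-D3(BJ)/def2-SVP in the gas phase stands at 44.4 kcal/mol above the minimum at the reactant end of the path; C1-C3 is 2.40 Å long (bond order 0.36).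

Where is the saddle point relative to that station? According to the calculation, the transition state comes at 59% of the stretch of the path in which the bonds change. As a description of its character, judged by how far the bond changes have come, the transition state is central. And the new bond itself? In the calculation, C1-C3 reaches half of its change at 60% of the stretch of the path in which the bonds change.

How high is that top? For the path's own top the calculation gives a 45.5 kcal/mol barrier in electronic energy above the minimum at the reactant end of the path at B3LYP-D3(BJ)/def2-SVP in the gas phase. Beside it stands a second evaluation on the same geometries, which gives a 47.8 kcal/mol barrier in electronic energy above the minimum at the reactant end of the path at ωB97M-V/def2-TZVP//B3LYP-D3(BJ)/def2-SVP in the gas phase.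

Beyond the top, what remains to look at is the same pair of carbons at the end of the changes. Read the length, the bond order and the energy there as the calculation gives them: 100% into the stretch of the path in which the bonds change, the electronic energy at B3LYP-D3(BJ)/def2-SVP in the gas phase stands at 24.2 kcal/mol above the minimum at the reactant end of the path; C1-C3 is 1.72 Å long (bond order 0.87).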